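Consider the step `CS(=O)(=O)[C:5]([CH:6]=[CH2:2])=[CH2:8].FC[CH:1]=[O:3]>>CS(=O)(=O)[C:5]1=[CH:6][CH2:2][O:3][C@@H:1](CF)[CH2:8]1`. A methylsulfonyl group sits on C5, the internal diene carbon that is bonded to both C6 and C8. C8 is a methylene end, and C6 carries the other methylene end, C2. In the second molecule, a fluoromethyl group sits on the carbonyl carbon C1, which is double-bonded to O3. The step drawn here, read from left to right, is a hetero-Diels-Alder reaction of a diene with a heterodienophile. The drawn product shows two new bonds: C8-C1 forms and C2-O3 forms. The product holds a six-membered ring of C5, C6, C2, O3, C1 and C8. C5-C6 rises to a double bond, while C8-C5, C6-C2 and C1-O3 each drop to a single bond.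

From the structures one would expect a poor electronic match. The forecaster reasoned that the sulfonyl group would drain electron density from the diene. It thought the fluoromethyl group would leave the aldehyde even more electron-poor. Neither molecule should be a good donor, so the barrier should sit above that of a plain diene with a plain aldehyde. The forecaster reasoned that trading three pi bonds for two sigma bonds and one new carbon-carbon pi bond would make the step downhill. The strong carbon-oxygen pi bond among those lost should temper that release of energy.

For what follows, unless the sentence names something else, read every energy as electronic energy at ωB97M-V/def2-TZVP on geometries from B3LYP-D3(BJ)/def2-SVP in the gas phase and every barrier as measured from the separated molecules. The calculation assigns the step a barrier of 23.4 kcal/mol in electronic energy above the separated molecules at ωB97M-V/def2-TZVP//B3LYP-D3(BJ)/def2-SVP in the gas phase. On the height of this climb, the blind forecast of 27.0 kcal/mol for the barrier in electronic energy above the separated molecules at ωB97M-V/def2-TZVP//B3LYP-D3(BJ)/def2-SVP in the gas phase turned out 3.6 kcal/mol too high.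

The kind of energy comes next. Zero-point energy brings a barrier of 25.9 kcal/mol in electronic energy with zero-point energy above the separated molecules at ωB97M-V/def2-TZVP//B3LYP-D3(BJ)/def2-SVP in the gas phase. Enthalpy gives a barrier of 24.8 kcal/mol in enthalpy above the separated molecules at ωB97M-V/def2-TZVP//B3LYP-D3(BJ)/def2-SVP in the gas phase. Free energy then appears as a barrier of 39.8 kcal/mol in free energy (harmonic, 1 atm) above the separated molecules at ωB97M-V/def2-TZVP//B3LYP-D3(BJ)/def2-SVP in the gas phase. The treatment of the low modes enters with a barrier of 40.0 kcal/mol in free energy (low modes after Grimme, 1 atm) above the separated molecules at ωB97M-V/def2-TZVP//B3LYP-D3(BJ)/def2-SVP in the gas phase. For a free energy of dissolved species, the standard state is a fixed concentration of unit molarity for each species, in place of a fixed pressure. On that footing the step shows a barrier of 37.9 kcal/mol in free energy (harmonic, 1 M) above the separated molecules at ωB97M-V/def2-TZVP//B3LYP-D3(BJ)/def2-SVP in the gas phase. Its companion figure is a barrier of 38.1 kcal/mol in free energy (low modes after Grimme, 1 M) above the separated molecules at ωB97M-V/def2-TZVP//B3LYP-D3(BJ)/def2-SVP in the gas phase.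

The same geometries can also be taken through other levels: the barrier in electronic energy above the separated molecules in the gas phase, always with the saddle point and the minima on both sides as optimised at B3LYP-D3(BJ)/def2-SVP, comes to 16.1 kcal/mol at B3LYP-D3(BJ)/def2-SVP, 23.5 kcal/mol at B3LYP/6-31G(d), 18.7 kcal/mol at PBE0-D3(BJ)/def2-TZVP, 20.7 kcal/mol at ωB97X-D/def2-SVP and 23.4 kcal/mol at ωB97M-V/def2-TZVP. Each can be placed against the geometry's own level. Here, set against B3LYP-D3(BJ)/def2-SVP, B3LYP/6-31G(d)//B3LYP-D3(BJ)/def2-SVP raises the barrier, counted from the separated molecules, by 7.4 kcal/mol; both barriers are in electronic energy in the gas phase. Next, set against B3LYP-D3(BJ)/def2-SVP, PBE0-D3(BJ)/def2-TZVP//B3LYP-D3(BJ)/def2-SVP raises the barrier, counted from the separated molecules, by 2.6 kcal/mol; both barriers are in electronic energy in the gas phase. Then, set against B3LYP-D3(BJ)/def2-SVP, ωB97X-D/def2-SVP//B3LYP-D3(BJ)/def2-SVP raises the barrier, counted from the separated molecules, by 4.6 kcal/mol; both barriers are in electronic energy in the gas phase.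

The medium closes this survey. At B3LYP-D3(BJ)/def2-SVP, in electronic energy, a conductor-like polarizable continuum model of acetonitrile in place of the gas phase raises the barrier, counted from the separated molecules, by 1.1 kcal/mol. At B3LYP-D3(BJ)/def2-SVP, in electronic energy, the SMD (solvation model based on density) continuum model of acetonitrile in place of the gas phase moves the barrier, counted from the separated molecules, by 0.3 kcal/mol: the two values count as about the same. At B3LYP-D3(BJ)/def2-SVP, in electronic energy, a conductor-like polarizable continuum model of toluene in place of the gas phase moves the barrier, counted from the separated molecules, by 0.5 kcal/mol: the two values count as about the same. At B3LYP-D3(BJ)/def2-SVP, in electronic energy, the SMD (solvation model based on density) continuum model of toluene in place of the gas phase moves the barrier, counted from the separated molecules, by 0.3 kcal/mol: the two values count as about the same.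

The step leads to `CS(=O)(=O)C1=CCO[C@@H](CF)C1`. The path ends with a -24.0 kcal/mol reaction energy in electronic energy between the minima at the two ends of the path at ωB97M-V/def2-TZVP//B3LYP-D3(BJ)/def2-SVP in the gas phase. It also carries a -20.9 kcal/mol reaction energy in electronic energy between the minima at the two ends of the path at B3LYP-D3(BJ)/def2-SVP in the gas phase. The two sides show a -33.4 kcal/mol reaction energy in electronic energy between the separate, relaxed molecules of the two sides at ωB97M-V/def2-TZVP//B3LYP-D3(BJ)/def2-SVP in the gas phase. The blind forecast of -24.0 kcal/mol for the reaction energy in electronic energy between the separate, relaxed molecules of the two sides at ωB97M-V/def2-TZVP//B3LYP-D3(BJ)/def2-SVP in the gas phase turned out 9.4 kcal/mol too high.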